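`CO[C-:5]([CH:1]=[CH2:9])[N+:6]#[C:7]C>>CO[C:5]1=[CH:1][CH2:9][C:7](C)=[N:6]1`

`C[Si](C)(C)C[C-:5]([CH:1]=[CH2:9])[N+:6]#[C:7]C>>C[Si](C)(C)C[C:5]1=[CH:1][CH2:9][C:7](C)=[N:6]1`

Taken from left to right as drawn, the one reaction is a 1,5-electrocyclisation of a C-vinyl nitrile ylide and so is the other.

Same in both, the methoxy member and the (trimethylsilyl)methyl member: the reacting skeleton. On the left-hand side of each stands one open chain. C5 carries a formal negative charge and is bonded to C1 and to N6, and N6 carries a formal positive charge. C1 and C9 make up a vinyl unit, double-bonded to each other with a methylene end at C9. N6 is triple-bonded to C7, and C7 carries a methyl group.

The right-hand side of each reaction is a neutral five-membered ring. Its members are C5, C1, C9, C7 and N6. The new bond is C7-C9, and it closes the ring. C5-C1 rises to a double bond, and C1-C9 drops to a single bond. The nitrogen-carbon triple bond of the left-hand side is a double bond on the right, and both formal charges are gone.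

The one group that is changed sits on C5, an atom whose bonds change, on both sides of each reaction. In the methoxy member, oxygen is bonded directly to C5. In the (trimethylsilyl)methyl member, a methylene carbon is bonded to C5, and silicon stands one atom further off.

The four numbers rest on the structures optimised at B3LYP-D3(BJ)/def2-SVP, on which the harmonic frequencies are computed at the same level; for both members the reaction energy is taken between the reactant and the product, each at its lowest located minimum, right-hand side less left-hand side; reaction energies are ranked with their signs, the more negative being the lower, and not ranked at 1.0 kcal/mol or less apart; the four reaction energies are computed at B3LYP-D3(BJ)/def2-SVP for the gas phase; free energy is meant at 298.15 K, with each molecule as an ideal gas at 1 atm.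

In electronic energy the reaction energy of the methoxy member is -45.8 kcal/mol and that of the (trimethylsilyl)methyl member -43.1 kcal/mol; the difference comes to 2.7 kcal/mol, and the lower value belongs to the methoxy member.

The methoxy member has a reaction energy of -41.8 kcal/mol in free energy, the (trimethylsilyl)methyl member one of -40.3 kcal/mol: the methoxy member is lower in reaction energy by 1.5 kcal/mol.

The (trimethylsilyl)methyl member's reaction energy less the methoxy member's equals the energy of an exchange on paper, in which the (trimethylsilyl)methyl member's reaction runs forwards and the methoxy member's backwards.

On going from electronic energy to free energy the reaction energy of the methoxy member shifts by +4.0 kcal/mol, the one of the (trimethylsilyl)methyl member by +2.8 kcal/mol; the difference reads +2.7 kcal/mol in electronic energy and +1.5 kcal/mol in free energy and so changes by 1.2 kcal/mol.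

The count for this class covers 112 pairs built from 98 reactions: 0.6 kcal/mol is the median size of a difference's change, 3.9 kcal/mol that of a reaction energy's shift; in eight pairs out of ten the change is 1.1 kcal/mol or less; of 81 pairs with a lower member in electronic energy, that member is still the lower in free energy in 78, the other one in none, and the call is too close in 3; that count includes this pair.

Looking ahead to the next pair of this class, the difference in electronic energy is kept as the estimate in free energy, with 1.1 kcal/mol either way covering eight cases out of ten; the lower member stays the lower in 78 of 81 pairs that can be ranked; the 0.6 kcal/mol of a difference compares with 3.9 kcal/mol for a reaction energy on its own: at least double; the accuracy of the harmonic treatment is not what these counts test.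

This pair: a change of 1.2 kcal/mol in the difference, outside the 1.1 kcal/mol that covers eight pairs in ten; the ranking is the same both times: the methoxy member lies lower in electronic energy and in free energy.

How often such an estimate holds was counted on some computed cases of the class; for further cases it may hold less often.

The electronic reaction energies are better taken from ωB97M-V/def2-TZVP, which on the same geometries gives -54.4 kcal/mol for the methoxy member and -52.3 kcal/mol for the (trimethylsilyl)methyl member.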